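`N[C:6](N)=[N:2]O.C/[CH:9]=[CH:4]\N`

Notes for later, starting from the drawing and nothing else. On one side, C6 carries two amino groups and is double-bonded to N2, and N2 carries a hydroxyl group. On the other side, C4 and C9 are joined by a double bond, C4 carries an amino group and C9 carries a methyl group. Written out, the step is `N[C:6](N)=[N:2]O.C/[CH:9]=[CH:4]\N>>C[C@@H:9]1[C:6](N)(N)[N:2](O)[C@@H:4]1N`. Two bonds form, C9-C6 and C4-N2. C4-C9 drops to a single bond, and C6-N2 drops to a single bond. So C9, C6, N2 and C4 end up in a four-membered ring. That ring keeps every group from the drawing: two amino groups on C6, the hydroxyl group on N2, the amino group on C4 and the methyl group on C9.

The forecaster reasoned that the amino group on C4 would push electron density onto C9. That should make C9 the nucleophilic carbon and C4 the carbon able to carry positive charge. The forecaster thought the two amino groups on C6 would weaken its electrophilic character. It judged that the hydroxyl group on N2 would keep C6 the electrophilic end of that double bond. C9 should then attack C6 first, and only after that should N2 swing in to close C4-N2. The forecaster pictured a path in two stages through a single transition state with no intermediate minimum. It expected that transition state to be central, roughly midway along the formation of C9-C6. The forecaster argued that C6 would be a poor electrophile and that the alkene would be only moderately nucleophilic. It reasoned that the four-membered ring would make the approach unfavorable, and it guessed a barrier height from these points.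

Now the calculation. The level is B3LYP-D3(BJ)/def2-SVP in the gas phase and the energies are given in electronic energy, unless something else is named; a barrier is counted from the complex of the two partners. By bond order is meant the Wiberg bond order in the IAO basis, by charge the IAO charge. The atoms to watch are C9, C6, N2 and C4, and the two distances to watch are those of the new bonds.

Where does the transition state lie? The transition state lies at 33% of the stretch of the path in which the bonds change. What do the two new bonds look like at the top? 33% into the stretch of the path in which the bonds change, the electronic energy at B3LYP-D3(BJ)/def2-SVP in the gas phase stands at 61.6 kcal/mol above the complex of the two partners; C9-C6 is 1.95 Å long (bond order 0.48), C4-N2 is 2.31 Å long (0.19). At the transition state, C9-C6 is further along than C4-N2. For the height of that top, the calculation gives a barrier in electronic energy above the complex of the two partners at B3LYP-D3(BJ)/def2-SVP in the gas phase that comes to 61.6 kcal/mol. Beside it stands a barrier in electronic energy above the complex of the two partners at ωB97M-V/def2-TZVP//B3LYP-D3(BJ)/def2-SVP in the gas phase that comes to 60.9 kcal/mol. On the height, the blind forecast of 30.0 kcal/mol for the barrier in electronic energy above the complex of the two partners at B3LYP-D3(BJ)/def2-SVP in the gas phase came out 31.6 kcal/mol too low. As for its place on the path, the blind forecast that the transition state would be central does not hold: judged by how far the bond changes have come, the transition state is early.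

The next place to check is the region beyond the top, with the same two distances in view. 49% into the stretch of the path in which the bonds change, the electronic energy at B3LYP-D3(BJ)/def2-SVP in the gas phase stands at 54.6 kcal/mol above the complex of the two partners; C9-C6 is 1.79 Å long (bond order 0.75), C4-N2 is 2.23 Å long (0.44). One more look at those distances, at the last point I keep in these notes. 95% into that stretch the energy stands at 25.5 kcal/mol; C9-C6 is 1.57 Å long (bond order 0.92), C4-N2 is 1.79 Å long (0.78). The point at 95% of that stretch is not the path's end: its energy stands 9.8 kcal/mol above the minimum at the product end of the path. The step carries a 15.7 kcal/mol reaction energy in electronic energy between the minima at the two ends of the path at B3LYP-D3(BJ)/def2-SVP in the gas phase. C9-C6 is half changed at 32% of the stretch of the path in which the bonds change, and C4-N2 is half changed at 49% of that stretch. The blind forecast that C9-C6 would change before C4-N2 along the path has the numbers leaning in its favor: they put C9-C6 ahead, though not by enough on every measure for a firm call. Final item for these notes: the overall shape of the path. The forecast that the path would run in two stages does not hold: the path runs in one stage. On the same geometries the more reliable ωB97M-V/def2-TZVP gives this step a reaction energy of +8.7 kcal/mol.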